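In `CO[C:6]1=[CH:5][C@H:3](c2ccccc2)[N:1]=[N:9][CH2:4]1>>CO[C:6](/[CH:5]=[CH:3]/c1ccccc1)=[CH2:4].[N:1]#[N:9]`, the reacting carbon C3 carries a phenyl group and one hydrogen, C4 carries two hydrogens, and C6, bonded to C4 and C5, carries a methoxy group. As drawn, from left to right, this step is a retro-Diels-Alder loss of dinitrogen from a 3,6-dihydropyridazine to a diene. The reactant is a six-membered ring in which N1 is bonded to C3 and N9 to C4, with double bonds at N1-N9 and C5-C6, and with C5, bearing one hydrogen, linking C6 to C3. The bonds C3-N1 and C4-N9 break, which opens the ring and frees N1 and N9 as dinitrogen, and N9-N1 rises to a triple bond. C5-C6 drops to a single bond, while C3-C5 rises to a double bond and C6-C4 rises to a double bond. The open-chain product is a diene with C4 as a methylene end and with the methoxy group on C6. C3, a stereocentre in the reactant, is an alkene carbon in the product, where the phenyl group and C6 are drawn trans across C3-C5. All barriers rest on electronic energies from B3LYP-D3(BJ)/def2-SVP; the zero of every barrier is the reactant at its lowest located minimum; every structure stays as optimised in the gas phase; a solvent model changes the energy alone. The barrier of this step is 9.2 kcal/mol in a conductor-like polarizable continuum model of acetonitrile, 9.9 kcal/mol in the SMD (solvation model based on density) continuum model of acetonitrile; that makes a shift of +0.7 kcal/mol. Taking the 345 counted steps of the class together, the median shift of the barrier is +0.7 kcal/mol; eight of ten lie between +0.5 kcal/mol and +0.9 kcal/mol; this step belongs to those counted and lies within that span. With a further step of the class in view, the barrier in the conductor-like model of acetonitrile plus 0.7 kcal/mol serves as the estimate of the one in the SMD model of acetonitrile; the margin on that is 0.2 kcal/mol, the farthest that the span runs from its median; such a margin leaves each model's own error aside. For the step at hand, 9.2 kcal/mol plus 0.7 kcal/mol gives 9.9 kcal/mol, the very value computed in the SMD model of acetonitrile, to the tenth; the barrier in the conductor-like model of acetonitrile, left as it is, lies 0.7 kcal/mol from the value computed in the SMD model of acetonitrile.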